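The phenyl member: `c1ccc(/[N:9]=[CH:8]/[C:6]2=[C:7]([CH3:3])CCC2)cc1>>c1ccc([NH:9]/[CH:8]=[C:6]2/CCC[C:7]2=[CH2:3])cc1`. The 2-fluorophenyl member: `Fc1ccccc1/[N:9]=[CH:8]/[C:6]1=[C:7]([CH3:3])CCC1>>Fc1ccccc1[NH:9]/[CH:8]=[C:6]1/CCC[C:7]1=[CH2:3]`. Taken from left to right as drawn, the one reaction is a [1,5] sigmatropic shift of hydrogen from a methyl group, cis to the imine carbon and facing the lone pair of nitrogen, to the nitrogen of a 1-azadiene, giving a dienamine and so is the other.

The same five-membered carbon ring stands on both sides of the arrow in both reactions. The same named atoms change their bonds in each. Read the left-hand side of either reaction from the ring outward. A double bond joins the ring atoms C6 and C7. C7 carries the methyl carbon C3, and H3 is one of the hydrogens on C3. C6 carries C8, and C8 is tied to N9 by the imine double bond. N9 has no hydrogen here; it carries the aryl ring. The right-hand side is the dienamine. The new bond is N9-H3, and H3-C3 is gone. C3-C7 rises to a double bond, which leaves C3 as a methylene end on the ring. C6-C8 rises to a double bond. C7-C6 drops to a single bond, and C8-N9 drops to a single bond. The one group changed is the aryl ring on N9. In the phenyl member it is plain phenyl. In the 2-fluorophenyl member a fluorine stands on the ring carbon next to the carbon bonded to N9. On both sides of the arrow the aryl ring sits directly on N9, an atom whose bonds change, and the fluorine stands three bonds away from N9.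

A difference of 1.0 kcal/mol or less is too close to call; above that, the lower reaction energy is the more negative or less positive one; the four reaction energies are electronic energies, computed for the gas phase; for both members the reaction energy is taken between the reactant and the product, each at its lowest located minimum, right-hand side less left-hand side; the structures of reactants and products were optimised once, at B3LYP-D3(BJ)/def2-SVP, and both levels use them. The phenyl member has a reaction energy of 4.8 kcal/mol at B3LYP-D3(BJ)/def2-SVP, the 2-fluorophenyl member one of 3.7 kcal/mol: a difference of 1.1 kcal/mol, and the 2-fluorophenyl member lies lower. At B3LYP-D3(BJ)/def2-TZVP the reaction energy of the phenyl member is 6.0 kcal/mol and that of the 2-fluorophenyl member 4.8 kcal/mol; the difference comes to 1.2 kcal/mol, and the lower value belongs to the 2-fluorophenyl member. The 2-fluorophenyl member's reaction energy less the phenyl member's equals the energy of an exchange on paper, in which the 2-fluorophenyl member's reaction runs forwards and the phenyl member's backwards. The shifts from B3LYP-D3(BJ)/def2-SVP to B3LYP-D3(BJ)/def2-TZVP are +1.2 kcal/mol (the phenyl member) and +1.1 kcal/mol (the 2-fluorophenyl member); the difference between the two changes by 0.1 kcal/mol, from -1.1 kcal/mol to -1.2 kcal/mol. The count for this class covers 57 pairs built from 46 reactions: this change of level shifts a reaction energy by 0.3 kcal/mol and the difference within a pair by 0.2 kcal/mol, median sizes; in eight pairs out of ten the difference changes by at most 0.8 kcal/mol; for the 50 pairs that can be ranked at B3LYP-D3(BJ)/def2-SVP, the ranking at B3LYP-D3(BJ)/def2-TZVP is the same in 46, reversed in none and too close to call in 4; this pair was itself counted. For a pair of the class that was not counted, carry the difference at B3LYP-D3(BJ)/def2-SVP over unchanged; eight times out of ten the difference at B3LYP-D3(BJ)/def2-TZVP lies within 0.8 kcal/mol of that; the ranking is kept in 46 of 50 ranked pairs; single reaction energies are shifted more, but less than twice as much: 0.3 kcal/mol against 0.2 kcal/mol in the median; whether either level is right in itself, these counts do not say. In this pair the difference changes by 0.1 kcal/mol, within the rule's 0.8 kcal/mol; the ranking is the same both times: the 2-fluorophenyl member lies lower at B3LYP-D3(BJ)/def2-SVP and at B3LYP-D3(BJ)/def2-TZVP.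

How often such an estimate holds was counted on some computed cases of the class; for further cases it may hold less often.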